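The first reaction of this case is `C[C:10]1(/C=N/N)[O:11][NH:3]1>>C/[C:10](=C\N=[NH2+])[NH:3][O-:11]`, and the second reaction is `C[C:8]1(N)C[C:9]1(N)[CH:4]=O>>C[CH:8](N)C[C:9](N)=[C:4]=O`. Each drawing has a three-membered ring on its left and an open chain on its right. What such drawings can show is connectivity and formal charge, and the discussion stays with these wherever the calculation is not needed.

What goes in on the left of the first drawing is a small heterocycle. Its ring holds one carbon, one oxygen and one nitrogen: C10, O11 and N3. Outside the ring, C10 carries two substituents. One is a methyl group. The other is a side chain in which a carbon bearing one hydrogen is double-bonded to a nitrogen, and that nitrogen carries a terminal amino group. The hydrogens of this reactant sit on the methyl group, on the side-chain carbon, on the terminal nitrogen and on N3, and each of them keeps its neighbour across the arrow. One bond breaks as drawn: C10-O11. It is the ring bond between carbon and oxygen, and with its loss the ring is open. The drawing shows no new bond between atoms that were apart at the start. C10-N3 and N3-O11 are drawn single on both sides of the arrow, and the open chain runs from C10 through N3 to O11. The side chain is drawn anew: on the right, C10 carries a double bond to the neighbouring carbon, that carbon is singly bonded to the inner nitrogen, and the inner nitrogen is double-bonded to the terminal nitrogen. What is there at the end that was absent at the start is a pair of formal charges, positive on the terminal nitrogen and negative on O11. At the saddle point the reacting atoms form a ring of three atoms.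

Each barrier is counted from the minimum at the reactant end of the path; all stand at ωB97M-V/def2-TZVP on geometries from B3LYP-D3(BJ)/def2-SVP in the gas phase. Zero-point and thermal terms come from a frequency calculation at B3LYP-D3(BJ)/def2-SVP, at 298.15 K. For the first reaction, in kcal/mol: 39.2 in electronic energy, 37.7 with zero-point energy, 37.8 as an enthalpy, 37.8 as a free energy (harmonic, 1 atm), 37.7 as a free energy (low modes after Grimme, 1 M).

The second drawing starts from a ring of three carbons: C8, C9 and an unlabelled methylene carbon. C8 carries a methyl group and an amino group. C9 carries an amino group and a formyl group, whose carbon is C4 and whose hydrogen is H4. The hydrogens of this reactant sit on the methyl group, on the methylene carbon, on the two amino groups and on the formyl carbon, and H4 is the one among them that changes its neighbour. Three bonds form or break as drawn. C8-C9 breaks, and the ring is open. C4-H4 breaks. C8-H4 forms, and H4 ends on the carbon that gave up its ring bond to C9. C9-C4 rises to a double bond, while C4 keeps its double bond to oxygen, and the chain ends in a ketene. The methylene carbon stands between C8 and C9 on the right, and the methyl group and both amino groups stay on the carbons that bore them. The drawing carries no formal charge on either side. At the saddle point the reacting atoms form a ring of four atoms.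

From electronic energy to free energy, the second reaction's barrier in kcal/mol reads 43.2 (electronic energy), 40.7 (zero-point energy added), 40.7 (enthalpy), 40.4 (free energy, harmonic, 1 atm), 40.5 (free energy, low modes after Grimme, 1 M). A move of the standard state from 1 atm to 1 M changes neither free-energy barrier: one species goes in and one saddle point comes out in each reaction. What is left of the last step once the standard state is set aside, -0.1 in the first reaction and +0.1 kcal/mol in the second, is the low modes' treatment after Grimme.

Read off the two drawings, the reactions have some features in common. In each, a three-membered ring stands on the left, and one of its ring bonds breaks. They part in what the ring is built of: carbon, oxygen and nitrogen in the first reaction, three carbons in the second reaction. The ring bond that breaks joins carbon to oxygen in the first reaction and carbon to carbon in the second reaction. The first drawing ends with two formal charges and the second drawing ends with none, and a new bond to hydrogen appears in the second drawing alone. Both reactants carry amino groups: a terminal one on the side chain in the first reaction, and two on ring carbons in the second reaction. With the two ring openings side by side, in the second reaction a hydrogen is among the atoms whose bonds form or break, in the first reaction none is; both start from one molecule and end as one; the two are paired because their electronic barriers lie within 5.0 kcal/mol, their heavy atoms within three, they share no molecule and are not of one class. The second reaction's barrier is the higher in both: by 4.0 kcal/mol in electronic energy and by 2.8 kcal/mol in free energy (low modes after Grimme, 1 M), a gap narrower by 1.2 kcal/mol. Zero-point energy gives +1.0, the step to enthalpy +0.1, the step to free energy +0.3 and the last step -0.2 kcal/mol to the first reaction's barrier less the second's; a plus raises the first reaction's barrier against the second's. Of the four steps zero-point energy moves the gap most; in 74 of every 100 pairs of this kind (a hydrogen at the changing bonds in one reaction alone; both from one molecule to one) chosen as this one is, computed alike, in which one step leads at all, the same step leads. Zero-point energy shifts the second reaction's barrier by -2.5 and the first reaction's by -1.5 kcal/mol; the lower of the two steps is the second reaction's.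

C4-H4 sits in the formyl group on C9, outside the ring of the reactant. Before anything changes the first reaction has seven bonds to hydrogen as drawn, the second ten. The first reaction has seven modes above 2,500 cm-1 in the reactant and seven at the saddle point; the second has ten and nine; in both the first count equals the number of bonds to hydrogen atoms; the second reaction has one such mode fewer at its saddle point and one bond to hydrogen that breaks, C4-H4; the first reaction has none fewer and none that breaks. The first reaction's zero-point step has +0.1 from the modes above 2,500 cm-1 and -1.6 kcal/mol from all other modes together, the second's -4.3 and +1.8 kcal/mol: the part of the modes above 2,500 cm-1 is the lower in the second reaction. The zero-point step is the lower where a hydrogen is among the atoms whose bonds form or break, as in 79 of 100 pairs of this kind; here every pair of the kind is counted, whichever step leads, and only the two zero-point steps are compared. In the second reaction one stretch of a bond to hydrogen, a mode above 2,500 cm-1, is there in the reactant and not at the saddle point: that of the bond that breaks; its zero-point energy comes off the barrier; the modes above 2,500 cm-1 put 4.4 kcal/mol between the two zero-point steps, and all other modes together close 3.4 kcal/mol of that gap again.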